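The bonds to be made in `[CH:2]#[N+:6][NH-:3].c1coc([CH:8]=[O:9])n1>>c1coc([C@@H:8]2[NH:3][N:6]=[CH:2][O:9]2)n1` are C2-O9 and N3-C8. The drawing breaks no bond outright: O9-C8, the carbonyl bond, drops to a single bond, and C2-N6 is drawn triple on the left and double on the right. The step drawn here, read from left to right, is a 1,3-dipolar cycloaddition of a nitrile imine to a carbonyl group. In the nitrile imine `[CH:2]#[N+:6][NH-:3]`, the chain runs from the terminal carbon C2, which carries one hydrogen, through N6, with its formal positive charge, to N3, with its formal negative charge. In the carbonyl compound `[O:9]=[CH:8]c1ncco1`, C8 stands on a five-membered ring that holds one oxygen and one nitrogen. The two ends of the chain attach to the two ends of the carbonyl group: N3 binds C8, and C2 binds O9. The product `[CH:2]1=[N:6][NH:3][C@@H:8](c2ncco2)[O:9]1` therefore holds a new ring, closed through C2, N6, N3, C8 and O9, and C8 becomes a stereocentre.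

At the saddle point, the reacting atoms form a ring of five atoms. This saddle point and the minima on both sides were optimised at B3LYP-D3(BJ)/def2-SVP in the gas phase, and every other level named here is a single point on those geometries. How high does the saddle point stand above the separated molecules? What energy separates the two sides of the reaction? How far do these two numbers differ from level to level?

Unless something else is named, an energy here is an electronic energy at B3LYP-D3(BJ)/def2-SVP in the gas phase, and a barrier is counted from the separated molecules. For the step, the calculation gives a barrier of 3.5 kcal/mol in electronic energy above the separated molecules at B3LYP-D3(BJ)/def2-SVP in the gas phase. Between its two sides lies a reaction energy of -49.2 kcal/mol in electronic energy between the separate, relaxed molecules of the two sides at B3LYP-D3(BJ)/def2-SVP in the gas phase.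

The first single point keeps the basis set of the optimisation and changes the functional. Here the step has a barrier of 2.7 kcal/mol in electronic energy above the separated molecules at PBE0-D3(BJ)/def2-SVP//B3LYP-D3(BJ)/def2-SVP in the gas phase. Its two sides are separated by a reaction energy of -57.6 kcal/mol in electronic energy between the separate, relaxed molecules of the two sides at PBE0-D3(BJ)/def2-SVP//B3LYP-D3(BJ)/def2-SVP in the gas phase. In electronic energy in the gas phase, the change from B3LYP-D3(BJ)/def2-SVP to PBE0-D3(BJ)/def2-SVP//B3LYP-D3(BJ)/def2-SVP moves the barrier, counted from the separated molecules, by 0.8 kcal/mol, which counts as about the same.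

Two levels remain, and each changes both the functional and the basis set. Take M06-2X/6-31G(d) next. The single points yield a barrier of 3.6 kcal/mol in electronic energy above the separated molecules at M06-2X/6-31G(d)//B3LYP-D3(BJ)/def2-SVP in the gas phase. For the two sides, they yield a reaction energy of -61.1 kcal/mol in electronic energy between the separate, relaxed molecules of the two sides at M06-2X/6-31G(d)//B3LYP-D3(BJ)/def2-SVP in the gas phase. In electronic energy in the gas phase, the change from B3LYP-D3(BJ)/def2-SVP to M06-2X/6-31G(d)//B3LYP-D3(BJ)/def2-SVP moves the barrier, counted from the separated molecules, by 0.1 kcal/mol, which counts as about the same.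

The remaining level is ωB97X-D/6-311+G(d,p). On the geometries of the saddle point and the minima, it assigns the step a barrier of 6.1 kcal/mol in electronic energy above the separated molecules at ωB97X-D/6-311+G(d,p)//B3LYP-D3(BJ)/def2-SVP in the gas phase. The two sides stand apart by a reaction energy of -54.0 kcal/mol in electronic energy between the separate, relaxed molecules of the two sides at ωB97X-D/6-311+G(d,p)//B3LYP-D3(BJ)/def2-SVP in the gas phase. In electronic energy in the gas phase, the change from B3LYP-D3(BJ)/def2-SVP to ωB97X-D/6-311+G(d,p)//B3LYP-D3(BJ)/def2-SVP raises the barrier, counted from the separated molecules, by 2.6 kcal/mol.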